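Take the starting ester, `C[C@H:3](C(F)(F)F)[CH2:7][O:9][CH:4]=[O:6]`, and begin at C3. That carbon bears a methyl group, a trifluoromethyl group and one hydrogen, H3, and it is the one stereocentre of the molecule. Its fourth neighbour is C7, a methylene carbon, and C7 carries the oxygen O9. O9 is the alkyl-side oxygen of a formate group: it is joined to C4, a carbon with one hydrogen of its own and a double bond to the carbonyl oxygen O6. A carbonyl oxygen and a hydrogen on the carbon next to the oxygen-bearing methylene are thus both present in the one molecule. Written out with its labels, the step is `C[C@H:3](C(F)(F)F)[CH2:7][O:9][CH:4]=[O:6]>>C[C:3](C(F)(F)F)=[CH2:7].[O:9]=[CH:4][OH:6]`.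

As drawn, from left to right, this step is an ester pyrolysis (syn elimination of an acid from a carboxylic or carbonic ester).

One molecule goes in and two come out, with no other reagent drawn. H3 changes partners: H3-C3 breaks and H3-O6 forms. C7-O9 breaks as well, and this is the bond that separates the formate group from the carbon skeleton. Three further bonds change their order: C3-C7 rises to a double bond, O9-C4 rises to a double bond, and C4-O6 drops to a single bond. At the saddle point the reacting atoms form a ring of six atoms; taken round the ring, these are H3, C3, C7, O9, C4 and O6. The methyl group, the trifluoromethyl group and the hydrogen on C4 stand on both sides of the arrow with their own bonds as drawn. The products are the alkene `[CH2:7]=[C:3](C)C(F)(F)F`, in which C7 is now a terminal methylene, and formic acid, `[O:9]=[CH:4][OH:6]`, in which O9 is now the carbonyl oxygen and O6 bears the former H3.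

In this class one molecule passes through the saddle point; level, geometries and harmonic frequencies: B3LYP-D3(BJ)/def2-SVP; an ideal gas, 298.15 K, 1 atm; barriers count from the reactant at its lowest located minimum. The Gibbs free energy of activation is the electronic barrier plus the changes in zero-point energy and thermal enthalpy, plus the entropy term, which is minus the temperature times the change in entropy. A correction of -5.3 kcal/mol leads from 48.5 kcal/mol in electronic energy to 43.2 kcal/mol in free energy. By itself the entropy term is -0.5 kcal/mol: on one molecule's way to the saddle point, translation and nearly all rotation stay as they were. 208 reactions counted for the class: a median correction of -4.8 kcal/mol, four in five between -5.8 kcal/mol and -3.8 kcal/mol; here it lies inside that range. Taking 4.8 kcal/mol off the electronic barrier of each of these reactions gave the one in free energy to within 1.0 kcal/mol in at least four cases in five: the margin to keep. 48.5 kcal/mol less 4.8 kcal/mol leaves 43.7 kcal/mol; computed: 43.2 kcal/mol; the gap, 0.5 kcal/mol, lies inside the margin.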